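What did the forecaster have to go on? Only the two drawn molecules, the product, the list of bonds that change, and the method that was going to be applied. It had no energy, no length and no bond order from the calculation.

The drawn structures say this. Partner A is `[CH2:6]=[CH:7]/[CH:5]=[CH:3]\C#N`, which bears C3, C5, C6 and C7, and partner B is `N#C/[CH:8]=[CH:1]/Cl`, which bears C1 and C8. In partner A the four labelled carbons form a chain of two double bonds, with a cyano group on C3 and an unsubstituted methylene end at C6. In partner B the double bond joins C1, which carries the chlorine, and C8, which carries a cyano group. The product is a ring of six carbons. To reach it, C6-C1 forms and C3-C8 forms. Within the ring, C7-C5 rises to a double bond, whereas C6-C7, C5-C3 and C1-C8 each drop to a single bond.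

How high did the climb look from the structures alone? The forecaster reasoned that both partners carry groups that pull electrons away, so that the pair would be poorly matched. It thought the cyano group on C3 would deactivate partner A, while the forecaster judged partner B to be only moderately activated. On that reasoning the cycloaddition should be slower than one with an activated four-carbon partner.

What about the two new bonds? The forecaster expected them to differ clearly in length at the transition state. It reasoned that C3-C8 joins two carbons that each bear a cyano group, and that this end would be the least ready to close. The forecaster argued that the largest orbital coefficient of partner B should lie on C1, and that C6 would be free of substituents. C6-C1 was therefore expected to be the shorter contact and C3-C8 the stretched one.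

Where on the way from reactants to product should the transition state lie? The forecaster thought the reaction would release only a moderate amount of energy. With partly formed bonds and pyramidal C1 and C6 in mind, it concluded that the position would be central.

Now the calculation, beginning with geometry. The reacting atoms form a ring of six atoms at the saddle point, in the endo arrangement. The optimised structure has C6-C1 measuring 2.11 Å at the transition state. On this contact, the forecast of 2.12 Å for C6-C1 was 0.01 Å too long, which counts as a hit.

The other new bond is next, and here the saddle point shows C3-C8 measuring 2.39 Å. The forecast of 2.50 Å for C3-C8 was 0.11 Å too long, which counts as a hit. For scale, the end of the path has C6-C1 measuring 1.54 Å at the product end of the path and C3-C8 measuring 1.56 Å.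

How high is the barrier? A convention is needed before any energy is named: unless something else is named, an energy here is an electronic energy at ωB97M-V/def2-TZVP on geometries from B3LYP-D3(BJ)/def2-SVP in the gas phase, and a barrier is counted from the separated molecules. The geometry level by itself yields a barrier of 18.3 kcal/mol in electronic energy above the separated molecules at B3LYP-D3(BJ)/def2-SVP in the gas phase. That level also splits the climb into parts, and the computed cost is 23.1 kcal/mol of electronic energy to distort partner A into its transition-state shape at B3LYP-D3(BJ)/def2-SVP in the gas phase. Its counterpart is 14.0 kcal/mol of electronic energy to distort partner B into its transition-state shape at B3LYP-D3(BJ)/def2-SVP in the gas phase. Against these two stands an electronic interaction energy of -18.7 kcal/mol between the two distorted partners at the transition state at B3LYP-D3(BJ)/def2-SVP in the gas phase. With the energy re-evaluated on the same geometry, the calculation finds a barrier of 24.8 kcal/mol in electronic energy above the separated molecules at ωB97M-V/def2-TZVP//B3LYP-D3(BJ)/def2-SVP in the gas phase. For the height of the climb, the blind forecast of 28.0 kcal/mol for the barrier in electronic energy above the separated molecules at ωB97M-V/def2-TZVP//B3LYP-D3(BJ)/def2-SVP in the gas phase was 3.2 kcal/mol too high.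

What lies on the far side? The ring is reached with a reaction energy of -41.5 kcal/mol in electronic energy between the separate, relaxed molecules of the two sides at ωB97M-V/def2-TZVP//B3LYP-D3(BJ)/def2-SVP in the gas phase.

How far have the bonds come at the saddle point? One definition is due: the charges are IAO charges and the bond orders are of Wiberg's kind, in the IAO basis, at B3LYP-D3(BJ)/def2-SVP. By that measure, C6-C1 has made 45% of its change in bond order at the transition state, and C3-C8 has made 30% of its change in bond order. On average the two forming bonds stand at 37% of their change in bond order. The carbon framework around them shows C7-C5 with a bond order of 1.43, C6-C7 with a bond order of 1.42 and C5-C3 with a bond order of 1.41. In the two-carbon partner the calculation has C1-C8 with a bond order of 1.39. Along the path the bonds change in one stage. Regarding the place of the saddle point on the path, the blind forecast that the transition state would be central does not hold: the transition state is early.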